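`O=C(C(F)(F)F)[C:2]1=[CH:13][CH:6]=[CH:7][CH2:12][CH2:1]1.[CH2:10]=[CH2:9]`

The bonds to be made are H12-C10 and H1-C9, and those to be broken are H12-C12 and C1-H1, in the reaction `O=C(C(F)(F)F)[C:2]1=[CH:13][CH:6]=[CH:7][CH2:12][CH2:1]1.[CH2:10]=[CH2:9]>>O=C(C(F)(F)F)[c:2]1[cH:13][cH:6][cH:7][cH:12][cH:1]1.[CH3:10][CH3:9]`. As drawn, from left to right, this step is a transfer of two hydrogens from a dihydroarene to an alkene, drawn as one step. One reactant, `O=C([C:2]1=[CH:13][CH:6]=[CH:7][CH2:12][CH2:1]1)C(F)(F)F`, is a cyclohexadiene: a six-membered carbon ring with the double bonds C2-C13 and C6-C7, joined through the single bond C13-C6. C2 carries a trifluoroacetyl group, whose carbonyl carbon is bonded to the ring and to a trifluoromethyl group. C13, C6 and C7 each carry one hydrogen. The two saturated ring positions, C12 and C1, are neighbours and complete the ring: C12 is bonded to C7, and C1 is bonded to C2. Both are methylene carbons: C12 bears H12 and a second hydrogen, and C1 bears H1 and a second hydrogen. The two hydrogens that are transferred therefore stand on adjacent ring carbons, and C1 is the saturated carbon next to the substituted C2. The other reactant, `[CH2:10]=[CH2:9]`, is ethene, with the double bond C10-C9, two hydrogens on each of these carbons and no substituent. H12 passes from C12 to C10, and H1 passes from C1 to C9, while C10-C9 drops to a single bond. In the ring, C12-C1, C12-C7, C1-C2 and C13-C6, all drawn single in the reactant, gain double-bond character in the same step. The product `O=C([c:2]1[cH:13][cH:6][cH:7][cH:12][cH:1]1)C(F)(F)F` has a new benzene ring bearing the trifluoroacetyl group at C2 and one hydrogen on each of the other ring carbons, and `CC` is ethane. On geometries from B3LYP-D3(BJ)/def2-SVP throughout: electronic energies in the gas phase, with barriers from the separated molecules. This step's barrier reads 22.1 kcal/mol at B3LYP-D3(BJ)/def2-SVP and 33.3 kcal/mol at ωB97M-V/def2-TZVP, a move by +11.2 kcal/mol. The class's own record, 32 steps computed alike: a median move of +11.4 kcal/mol, eight of ten from +10.8 kcal/mol to +11.9 kcal/mol: this step lies inside that span. A next step of this class computed alike: its barrier at B3LYP-D3(BJ)/def2-SVP plus the class's median, give or take 0.6 kcal/mol, is what to expect at ωB97M-V/def2-TZVP: it held in eight of ten or more of these steps. For this step the sum is 33.5 kcal/mol and the barrier at ωB97M-V/def2-TZVP 33.3 kcal/mol: 0.2 kcal/mol apart, within the allowance; taken as it is, the barrier at B3LYP-D3(BJ)/def2-SVP misses that at ωB97M-V/def2-TZVP by 11.2 kcal/mol; this step is itself among the 32 steps counted.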